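`[H]/[O+]=[N:2]/[N:4]([C-:3]=C)[CH2:5]C`

C5-C3 forms and C5-N4 breaks: these are the two bonds that the step has to deal with, and both involve the same carbon. In the reactant `[H]/[O+]=[N:2]/[N:4]([C-:3]=C)[CH2:5]C` the methylene carbon C5 of the ethyl group is attached to N4. N4 also carries the vinyl carbon C3, drawn with a negative formal charge, and N2, which is drawn with a double bond to a protonated, positively charged oxygen.

Where does the ethyl group end up? In the product `C=[C:3](/[N:4]=[N:2]/O)[CH2:5]C` it stands on C3, the neighbour of the nitrogen that it has left. The drawing shows no formal charges any more, the oxygen is a plain hydroxyl group, and N2-N4 rises to a double bond.

On which structures do the energies rest? The saddle point and the minima on both sides of it were optimised at B3LYP-D3(BJ)/def2-SVP in the gas phase. Every other level named below is a single point on those structures. One convention applies throughout: unless something else is named, an energy here is an electronic energy at B3LYP-D3(BJ)/def2-SVP in the gas phase, and a barrier is counted from the minimum at the reactant end of the path.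

How high is the barrier for moving the ethyl group from N4 to C3, and what does each level make of it? Keeping the structures of the saddle point and of the minima on both sides as B3LYP-D3(BJ)/def2-SVP gave them, the barrier in electronic energy above the minimum at the reactant end of the path in the gas phase is 38.6 kcal/mol at B3LYP-D3(BJ)/def2-SVP, 38.8 kcal/mol at B3LYP/def2-SVP and 39.5 kcal/mol at M06-2X/def2-TZVP.

What does the step give back once the saddle point is passed? For the geometry's own level the result is a reaction energy in electronic energy between the minima at the two ends of the path at B3LYP-D3(BJ)/def2-SVP in the gas phase that comes to -54.2 kcal/mol. With the dispersion term left out there is a reaction energy in electronic energy between the minima at the two ends of the path at B3LYP/def2-SVP//B3LYP-D3(BJ)/def2-SVP in the gas phase that comes to -54.2 kcal/mol. The third level yields a reaction energy in electronic energy between the minima at the two ends of the path at M06-2X/def2-TZVP//B3LYP-D3(BJ)/def2-SVP in the gas phase that comes to -58.7 kcal/mol.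

What is the share of the dispersion term in the barrier? Here at B3LYP-D3(BJ)/def2-SVP, in electronic energy, the D3(BJ) dispersion term moves the barrier, counted from the minimum at the reactant end of the path, by 0.2 kcal/mol, which counts as about the same.

How does the third level stand against the level of the geometry? For this saddle point, set against B3LYP-D3(BJ)/def2-SVP, M06-2X/def2-TZVP//B3LYP-D3(BJ)/def2-SVP moves the barrier, counted from the minimum at the reactant end of the path, by 0.9 kcal/mol, which counts as about the same, both in electronic energy in the gas phase.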